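How high is the barrier of `CC(C)O[C:3]1=[CH:2][C@H:7]2O[C@@H:5]1[CH:6]=[CH:4]2>>CC(C)O[c:3]1[cH:2][cH:7]o[cH:5]1.[CH:4]#[CH:6]`, and how far does that number differ from one level of theory to another?

Let us begin with the bonds. Two bonds have to break, C7-C4 and C5-C6. In the drawn reactant, C7 and C5 are the two bridgehead carbons, joined through the ring oxygen, and C4 and C6 form the bridge that departs as `[CH:4]#[CH:6]`. C6-C4 rises to a triple bond. C7-C2 and C3-C5 each rise to a double bond, and C2-C3 drops to a single bond. Every one of these four changes is a change of order between atoms already bonded. The isopropoxy group stays on C3, and the five-membered ring of `CC(C)O[c:3]1[cH:2][cH:7]o[cH:5]1` holds C3, C2, C7, the oxygen and C5.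

The step drawn here, read from left to right, is a retro-Diels-Alder loss of an alkyne from a 7-oxanorbornadiene to a furan.

The saddle point and the minima on both sides were optimised at B3LYP-D3(BJ)/def2-SVP, and every other level here is a single point on those geometries. What does going to each of those levels do to the barrier? How high is the barrier at each? What energy lies between the two sides at each? Before any energy, the convention needs saying. Barriers are counted from the reactant at its lowest located minimum; unless something else is named they are given in electronic energy, in the gas phase, at B3LYP-D3(BJ)/def2-SVP.

Start with the two levels named after the same functional as the geometry's own level. The calculation finds that, set against B3LYP-D3(BJ)/def2-SVP, B3LYP/6-31G(d)//B3LYP-D3(BJ)/def2-SVP raises the barrier, counted from the reactant at its lowest located minimum, by 2.6 kcal/mol, both in electronic energy in the gas phase (this shift includes the effect of dropping the dispersion correction). Beside it, set against B3LYP-D3(BJ)/def2-SVP, B3LYP-D3(BJ)/def2-TZVP//B3LYP-D3(BJ)/def2-SVP lowers the barrier, counted from the reactant at its lowest located minimum, by 1.7 kcal/mol, both in electronic energy in the gas phase. Now take the pair that shares a second functional. With its first basis set, set against B3LYP-D3(BJ)/def2-SVP, M06-2X/6-31G(d)//B3LYP-D3(BJ)/def2-SVP raises the barrier, counted from the reactant at its lowest located minimum, by 4.4 kcal/mol, both in electronic energy in the gas phase. With its other basis set, set against B3LYP-D3(BJ)/def2-SVP, M06-2X/def2-TZVP//B3LYP-D3(BJ)/def2-SVP raises the barrier, counted from the reactant at its lowest located minimum, by 1.5 kcal/mol, both in electronic energy in the gas phase. At the end of the row stands a third functional, and here, set against B3LYP-D3(BJ)/def2-SVP, PBE0-D3(BJ)/def2-TZVP//B3LYP-D3(BJ)/def2-SVP raises the barrier, counted from the reactant at its lowest located minimum, by 4.8 kcal/mol, both in electronic energy in the gas phase.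

With the shifts told, the barriers themselves come in the same order of levels. In the calculation, keeping the structures of the saddle point and of the minima on both sides as B3LYP-D3(BJ)/def2-SVP gave them, the barrier in electronic energy above the reactant at its lowest located minimum in the gas phase is 38.8 kcal/mol at B3LYP-D3(BJ)/def2-SVP, 41.4 kcal/mol at B3LYP/6-31G(d), 37.1 kcal/mol at B3LYP-D3(BJ)/def2-TZVP, 43.2 kcal/mol at M06-2X/6-31G(d), 40.3 kcal/mol at M06-2X/def2-TZVP and 43.6 kcal/mol at PBE0-D3(BJ)/def2-TZVP.

Now the energy between the two sides of the step, level by level. The row opens with a reaction energy of 18.6 kcal/mol in electronic energy between the separate, relaxed molecules of the two sides at B3LYP-D3(BJ)/def2-SVP in the gas phase and a reaction energy of 16.5 kcal/mol in electronic energy between the separate, relaxed molecules of the two sides at B3LYP/6-31G(d)//B3LYP-D3(BJ)/def2-SVP in the gas phase. The next pair is a reaction energy of 14.2 kcal/mol in electronic energy between the separate, relaxed molecules of the two sides at B3LYP-D3(BJ)/def2-TZVP//B3LYP-D3(BJ)/def2-SVP in the gas phase and a reaction energy of 22.4 kcal/mol in electronic energy between the separate, relaxed molecules of the two sides at M06-2X/6-31G(d)//B3LYP-D3(BJ)/def2-SVP in the gas phase. Closing the row stand a reaction energy of 16.5 kcal/mol in electronic energy between the separate, relaxed molecules of the two sides at M06-2X/def2-TZVP//B3LYP-D3(BJ)/def2-SVP in the gas phase and a reaction energy of 24.9 kcal/mol in electronic energy between the separate, relaxed molecules of the two sides at PBE0-D3(BJ)/def2-TZVP//B3LYP-D3(BJ)/def2-SVP in the gas phase.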